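`C[C:8](=[O:9])[CH:10]=[C:4]=[O:1].C[C:2](c1cccc(Cl)c1)=[O:5]`

Two bonds to make, O9-C2 and C4-O5, and each of them joins one molecule of this reaction to the other: `C[C:8](=[O:9])[CH:10]=[C:4]=[O:1].C[C:2](c1cccc(Cl)c1)=[O:5]>>C[C:8]1=[CH:10][C:4](=[O:1])[O:5][C@:2](C)(c2cccc(Cl)c2)[O:9]1`.

As drawn, from left to right, this step is a [4+2] cycloaddition of an alpha-oxoketene with a carbonyl compound to a 1,3-dioxin-4-one.

Notes for later, starting from the left side, which has two molecules. The first is `C[C:8](=[O:9])[CH:10]=[C:4]=[O:1]`: C4 is its ketene carbon, C8 is its ketone carbon with a methyl group and with O9 as the carbonyl oxygen, and C10 is the carbon between C4 and C8, carrying one hydrogen. The second is `C[C:2](=[O:5])c1cccc(Cl)c1`, an aryl methyl ketone: C2 is the carbonyl carbon, O5 its oxygen, and the aromatic ring on C2 has a chlorine meta to the point of attachment.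

The right side is one molecule, `CC1=CC(=O)O[C@](C)(c2cccc(Cl)c2)O1`. It holds a six-membered ring with two ring oxygens.

Inside that ring, O5 now links C2 to C4, and O9 links C2 to C8. Every pair of atoms bonded on the left stays bonded on the right, and what goes are double bonds. C2-O5 drops to a single bond, O9-C8 drops to a single bond, and C10-C4 drops to a single bond, while C8-C10 rises to a double bond. C4 ends up as the carbonyl carbon of a ring ester, with O1 as its carbonyl oxygen and O5 as its ring oxygen. C2 now has four different groups on it: the methyl group, the aromatic ring, O5 and O9. The drawing gives it one configuration.

A reaction energy here is the product side's energy less the reactant side's, taken between the separate, relaxed molecules of the two sides; throughout this class two molecules become one; a single level serves throughout, B3LYP-D3(BJ)/def2-SVP in the gas phase, for geometries and harmonic frequencies too; each species counts as an ideal gas at 1 atm, 298.15 K.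

The correction of this step is +19.5 kcal/mol: its reaction energy is -29.4 kcal/mol in electronic energy and -9.9 kcal/mol in free energy.

+16.4 kcal/mol is the entropy term by itself: two freely moving molecules have become one, which trades translation and rotation for vibration; the remaining +3.1 kcal/mol of the correction comes from zero-point energy and thermal enthalpy.

Class aside, over 22,021 computed steps in which two molecules become one, none larger than 28 non-hydrogen atoms, the corrections centre on a median of +18.1 kcal/mol, with four in five between +16.1 kcal/mol and +19.7 kcal/mol; where no class is known, add 18.1 kcal/mol to the electronic reaction energy and keep a margin of 2.0 kcal/mol. That count is mostly of cycloadditions, though, and a whole class of any kind can lie outside its margin, often at about 15 kcal/mol.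

The 473 steps counted for this class have their median correction at +19.7 kcal/mol, and four in five of the corrections lie between +18.8 kcal/mol and +20.5 kcal/mol; this step lies inside that range.

The class's rule gives a further step's reaction energy in free energy as its electronic reaction energy plus 19.7 kcal/mol, give or take 0.9 kcal/mol, that range's farthest reach from its median; neither margin says how accurate a reaction energy is at this level: each measures the spread of the correction.

Here the rule by the count of molecules yields -11.3 kcal/mol and the calculation -9.9 kcal/mol: a gap of 1.4 kcal/mol, inside that rule's margin of 2.0 kcal/mol.

The class's rule, worked likewise: -29.4 kcal/mol plus 19.7 kcal/mol gives -9.7 kcal/mol, 0.2 kcal/mol from the computed -9.9 kcal/mol, inside the class's margin of 0.9 kcal/mol; on this step the class's rule is the closer of the two.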